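Bonds to make and bonds to break: I read them off `C[C:8](N)=[O:5].C[C:3]1([NH2:7])C[CH2:1]1>>[H]/[N:7]=[C:3](/C)C[CH2:1][C:8](C)(N)[OH:5]`. Two bonds form, C1-C8 and H7-O5. Two bonds break, C3-C1 and N7-H7. C3-N7 rises to a double bond. C8-O5 drops to a single bond. That is my list, and I hold on to it.

Now the partners, atom by atom. The amide is `C[C:8](N)=[O:5]`. C8 carries a methyl group and an amino group, and O5 is its carbonyl oxygen. The amine is `C[C:3]1([NH2:7])C[CH2:1]1`. Its three-membered ring holds C3, C1 and one further methylene carbon. C3 also carries a methyl group and the nitrogen N7, and H7 is one of the two hydrogens on N7.

I trace the atoms. C1 leaves C3 and ends up on C8. H7 leaves N7 and ends up on O5. C1 keeps its two hydrogens. N7 keeps one hydrogen. The other two ring bonds stay, so the ring is cut open at one place only. C3 has four neighbours in the amine and three in `[H]/[N:7]=[C:3](/C)C[CH2:1][C:8](C)(N)[OH:5]`. C8 has three neighbours in the amide and four in that same structure. The chain now runs from C3 through the methylene carbon and C1 to C8. O5 and H7 make a hydroxyl group on C8.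

Six atoms do the work: C1, C8, O5, H7, N7 and C3. They form a ring of six atoms at the transition state.

So I have my open questions. Does the path stop at an intermediate, or does it run straight through? Where does the transition state lie? How high is it? And how far has each of the four bonds come there? I will read that last one from bond orders. The bond orders are of Wiberg's kind, in the IAO basis. For the heights, one convention holds: unless something else is named, an energy here is an electronic energy at B3LYP-D3(BJ)/def2-SVP in the gas phase, and a barrier is counted from the complex of the two partners.

I start with the shape of the path. The path has a single stage. I locate the saddle point next. The transition state comes at 38% of the stretch of the path in which the bonds change. Judged by how far the bond changes have come, the transition state is central.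

At that saddle point I look at four contacts: the gap C1-C8, the gap H7-O5, the ring bond C3-C1 and the bond N7-H7. 38% into the stretch of the path in which the bonds change, the electronic energy at B3LYP-D3(BJ)/def2-SVP in the gas phase stands at 50.1 kcal/mol above the complex of the two partners; C1-C8 is 2.16 Å long (bond order 0.49), H7-O5 is 1.29 Å long (0.35), C3-C1 is 2.15 Å long (0.26), N7-H7 is 1.18 Å long (0.54).

Now the height of the step. The calculation gives a barrier in electronic energy above the complex of the two partners at B3LYP-D3(BJ)/def2-SVP in the gas phase that comes to 50.1 kcal/mol, and beside it stands a barrier in electronic energy above the complex of the two partners at ωB97M-V/def2-TZVP//B3LYP-D3(BJ)/def2-SVP in the gas phase that comes to 56.0 kcal/mol.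

I go back to the four bonds at the saddle point and compare them. Where does the ring bond stand against the new carbon-carbon bond? C3-C1 is further along than C1-C8 at the transition state. And against the two bonds at H7? At the transition state, H7-O5 is less advanced than C3-C1, and at the transition state, N7-H7 is less advanced than C3-C1. How do those two stand against each other? N7-H7 and H7-O5 are about equally far along at the transition state.

I move on toward the product end. What has become of the same four bonds at the final point I take? 99% into the stretch of the path in which the bonds change, the electronic energy at B3LYP-D3(BJ)/def2-SVP in the gas phase stands at 13.8 kcal/mol above the complex of the two partners; C1-C8 is 1.60 Å long (bond order 0.95), H7-O5 is 0.97 Å long (0.78), C3-C1 is 2.48 Å long (0.02), N7-H7 is 1.80 Å long (0.08). The point at 99% of that stretch is not the path's end: its energy stands 18.3 kcal/mol above the minimum at the product end of the path. The whole step comes with a -4.5 kcal/mol reaction energy in electronic energy between the minima at the two ends of the path at B3LYP-D3(BJ)/def2-SVP in the gas phase.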